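`C[C:5](=[O:4])[C:9](C)=[C:7](N)N`

I start with the ring in which the bonds change: O4, C5, C9 and C7, four reacting atoms closing on themselves at the saddle point. The starting molecule is `C[C:5](=[O:4])[C:9](C)=[C:7](N)N`. I read it along the chain. O4 is doubly bonded to C5. C5 carries a methyl group and is singly bonded to C9. C9 carries its own methyl group and is doubly bonded to C7. C7 bears two amino groups. The product is `C[C:5]1=[C:9](C)[C:7](N)(N)[O:4]1`. Now I go bond by bond. C7-O4 forms, and that is the only new bond. C7-C9 drops to a single bond. C5-C9 rises to a double bond. C5-O4 drops to a single bond. Nothing breaks outright. The product as drawn is a four-membered cycle with one oxygen, and both amino groups stay on C7. I commit to that reading and move on.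

The geometries come next. The saddle point and the minima on both sides were optimised at B3LYP-D3(BJ)/def2-SVP in the gas phase. Every other level is a single point on those same structures.

What is open? How high is the barrier at the geometry's own level? What does each of the other levels give for it? How endothermic is the closure at each level? By how much does each of the triple-zeta levels shift the barrier?

I fix the convention before any energy: barriers are counted from the minimum at the reactant end of the path; unless something else is named they are given in electronic energy, in the gas phase, at B3LYP-D3(BJ)/def2-SVP.

Barriers now, one level after another: on the geometries optimised at B3LYP-D3(BJ)/def2-SVP, the saddle point's and those of the minima on both sides, the barrier in electronic energy above the minimum at the reactant end of the path in the gas phase comes to 38.2 kcal/mol at B3LYP-D3(BJ)/def2-SVP, 37.1 kcal/mol at B3LYP/def2-SVP, 36.2 kcal/mol at M06-2X/def2-TZVP and 34.1 kcal/mol at ωB97M-V/def2-TZVP.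

Then the reaction energies, in the same order of levels. At the geometry's own level the closure has a reaction energy of 37.4 kcal/mol in electronic energy between the minima at the two ends of the path at B3LYP-D3(BJ)/def2-SVP in the gas phase. With the dispersion term left out I find a reaction energy of 36.1 kcal/mol in electronic energy between the minima at the two ends of the path at B3LYP/def2-SVP//B3LYP-D3(BJ)/def2-SVP in the gas phase. The next single point returns a reaction energy of 32.6 kcal/mol in electronic energy between the minima at the two ends of the path at M06-2X/def2-TZVP//B3LYP-D3(BJ)/def2-SVP in the gas phase. The remaining one comes out as a reaction energy of 31.2 kcal/mol in electronic energy between the minima at the two ends of the path at ωB97M-V/def2-TZVP//B3LYP-D3(BJ)/def2-SVP in the gas phase.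

Now the shifts against the geometry's own level. For one of the two: going from B3LYP-D3(BJ)/def2-SVP to M06-2X/def2-TZVP//B3LYP-D3(BJ)/def2-SVP, in electronic energy in the gas phase, lowers the barrier, counted from the minimum at the reactant end of the path, by 1.9 kcal/mol. For the other: going from B3LYP-D3(BJ)/def2-SVP to ωB97M-V/def2-TZVP//B3LYP-D3(BJ)/def2-SVP, in electronic energy in the gas phase, lowers the barrier, counted from the minimum at the reactant end of the path, by 4.1 kcal/mol.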